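`c1cc([C:6]#[CH:9])co1.C[S:1][OH:5]`

On the left, a furan ring sits on C6 of the alkyne, C9 at the open end of the triple bond carries one hydrogen, and a methyl group sits on S1 of the other molecule, next to the O5-H5 group: `c1cc([C:6]#[CH:9])co1.C[S:1][OH:5]>>C[S@@:1]([C:6](c1ccoc1)=[CH2:9])=[O:5]`.

The step drawn here, read from left to right, is a syn addition of a sulfenic acid to an alkyne over five centres, giving the vinyl sulfoxide.

The alkyne, `C#Cc1ccoc1`, is a five-membered furan ring with one ring oxygen, and the ethynyl group stands on a ring carbon that has no bond to that oxygen. The other molecule, `C[S:1][OH:5]`, is methanesulfenic acid, with S1 and O5 joined by a single bond. The one molecule on the right, `C=C(c1ccoc1)[S@](C)=O`, has its sulfur drawn as a stereocentre with a defined configuration.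

Two bonds are new on the product side. C6-S1 forms and links the carbon bearing the ring to the sulfur bearing the methyl group. C9-H5 forms as well, and C9, which held one hydrogen, now holds two as a methylene end. One bond is gone: O5-H5 breaks, and H5 has moved from oxygen to carbon. The C6-C9 link is drawn triple on the left and double on the right. The sulfur-oxygen link is drawn single on the left and double on the right, with O5 now bonded to sulfur alone.

Throughout this class two molecules become one; geometries, harmonic frequencies and energies are all computed at B3LYP-D3(BJ)/def2-SVP in the gas phase; both reaction energies are taken between the separate, relaxed molecules of the two sides, the reactant side's energy being taken off the product side's; 298.15 K, every species an ideal gas at 1 atm. The correction of this step is +15.1 kcal/mol: its reaction energy is -26.7 kcal/mol in electronic energy and -11.6 kcal/mol in free energy. +13.2 kcal/mol is the entropy term by itself: two freely moving molecules have become one, which trades translation and rotation for vibration; the rest of the correction, +1.9 kcal/mol, is zero-point energy and thermal enthalpy. For the 22,021 computed steps of whatever class in which two molecules become one, the largest with 28 non-hydrogen atoms, the corrections centre on a median of +18.1 kcal/mol, with four in five between +16.1 kcal/mol and +19.7 kcal/mol; for a step whose class is not counted, that gives: electronic reaction energy plus 18.1 kcal/mol, margin 2.0 kcal/mol. That margin comes from the classes counted, most of them cycloadditions, and does not hold for every class: many steps that join two molecules add only about 15 kcal/mol. The 289 steps counted for this class have their median correction at +15.2 kcal/mol, and four in five of the corrections lie between +14.0 kcal/mol and +16.5 kcal/mol; this step's own correction lies inside that range. To estimate the reaction energy in free energy of a further step of this class, add 15.2 kcal/mol to its electronic reaction energy and allow 1.3 kcal/mol, that range's farthest reach from its median; what the margin covers is the correction's spread, not the error of a reaction energy. On this step, by the count of molecules alone, -26.7 kcal/mol plus 18.1 kcal/mol gives -8.6 kcal/mol, 3.0 kcal/mol from the computed -11.6 kcal/mol: outside the count's margin of 2.0 kcal/mol. By the class's median, -26.7 kcal/mol plus 15.2 kcal/mol, the estimate for this step is -11.5 kcal/mol: a gap of 0.1 kcal/mol to the computed -11.6 kcal/mol, inside the class's margin of 1.3 kcal/mol; of the two the class's rule lands nearer.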